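Start with the ring of six reacting atoms at the saddle point of `N[N:9]=[CH2:7].CC(C)[CH2:1][NH2:3]>>N[NH:9][CH3:7].[H]/[N:3]=[CH:1]/C(C)C`. What do you find on that ring? Going round it, you meet C1, H1, N9, C7, H3 and N3. Now read the two sides of the arrow, and you can name every change. The amine `CC(C)[CH2:1][NH2:3]` gives up two hydrogens, one from carbon and one from nitrogen, and `[CH2:7]=[N:9]N` takes up both across its carbon-nitrogen double bond. C1-H1 breaks and N3-H3 breaks, while N9-H1 forms and C7-H3 forms. C1-N3 rises to a double bond, which gives `[H]/N=C/C(C)C`, and C7-N9 drops to a single bond, which gives `CNN`.

Where was this geometry found? The saddle point and the minima on both sides were optimised at B3LYP-D3(BJ)/def2-SVP, and every other level you meet today is a single point on those geometries. That leaves three questions open. How high is the barrier at the geometry's own level? What number does each other level give for this same saddle point? And how far from the first number does each of the others stand?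

Unless something else is named, an energy here is an electronic energy at B3LYP-D3(BJ)/def2-SVP in the gas phase, and a barrier is counted from the separated molecules. For the first question, the calculation gives a barrier in electronic energy above the separated molecules at B3LYP-D3(BJ)/def2-SVP in the gas phase that comes to 41.1 kcal/mol. Now take the other levels by name. Begin with the one that keeps the basis set of the geometry, where you get a barrier in electronic energy above the separated molecules at B3LYP/def2-SVP//B3LYP-D3(BJ)/def2-SVP in the gas phase that comes to 46.8 kcal/mol. Next come the two levels with the other basis set. The first of these two has a barrier in electronic energy above the separated molecules at M06-2X/def2-TZVP//B3LYP-D3(BJ)/def2-SVP in the gas phase that comes to 50.8 kcal/mol. The second of them arrives at a barrier in electronic energy above the separated molecules at ωB97M-V/def2-TZVP//B3LYP-D3(BJ)/def2-SVP in the gas phase that comes to 51.9 kcal/mol.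

Now the two sides of the arrow. What lies between them? The geometry's own level gives a reaction energy of 6.4 kcal/mol in electronic energy between the separate, relaxed molecules of the two sides at B3LYP-D3(BJ)/def2-SVP in the gas phase. In the same order of levels, you then have a reaction energy of 6.1 kcal/mol in electronic energy between the separate, relaxed molecules of the two sides at B3LYP/def2-SVP//B3LYP-D3(BJ)/def2-SVP in the gas phase. Next stands a reaction energy of 4.5 kcal/mol in electronic energy between the separate, relaxed molecules of the two sides at M06-2X/def2-TZVP//B3LYP-D3(BJ)/def2-SVP in the gas phase. The last entry is a reaction energy of 4.0 kcal/mol in electronic energy between the separate, relaxed molecules of the two sides at ωB97M-V/def2-TZVP//B3LYP-D3(BJ)/def2-SVP in the gas phase.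

Back to the saddle point and the third question, taking the levels once more in the same order. In electronic energy in the gas phase, the change from B3LYP-D3(BJ)/def2-SVP to B3LYP/def2-SVP//B3LYP-D3(BJ)/def2-SVP raises the barrier, counted from the separated molecules, by 5.8 kcal/mol. For the next level, in electronic energy in the gas phase, the change from B3LYP-D3(BJ)/def2-SVP to M06-2X/def2-TZVP//B3LYP-D3(BJ)/def2-SVP raises the barrier, counted from the separated molecules, by 9.7 kcal/mol. And for the last one, in electronic energy in the gas phase, the change from B3LYP-D3(BJ)/def2-SVP to ωB97M-V/def2-TZVP//B3LYP-D3(BJ)/def2-SVP raises the barrier, counted from the separated molecules, by 10.9 kcal/mol.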